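`Cl[C:6](=[CH2:1])[CH:4]=[O:3].C1C[CH:7]=[CH:5]1`

A chlorine atom sits on C6 of `Cl[C:6](=[CH2:1])[CH:4]=[O:3]`, between the methylene end C1 and the aldehyde carbon C4, which bears O3. In `C1C[CH:7]=[CH:5]1`, the alkene carbons C5 and C7 each bear one hydrogen and belong to a four-membered ring. The step as drawn is `Cl[C:6](=[CH2:1])[CH:4]=[O:3].C1C[CH:7]=[CH:5]1>>Cl[C:6]1=[CH:4][O:3][C@@H:7]2CC[C@@H:5]2[CH2:1]1`. The step drawn here, read from left to right, is a hetero-Diels-Alder reaction of a heterodiene with an alkene. The heterodiene runs C1, C6, C4, O3, with the double bonds C1-C6 and C4-O3 at its two ends. C1-C5 forms, and O3-C7 forms. C1-C6 drops to a single bond, C4-O3 drops to a single bond, C6-C4 rises to a double bond, and C5-C7 drops to a single bond. The new six-membered ring holds O3 and five carbons and shares C5-C7 with the four-membered ring, where C7 now bears O3 and C5 bears C1. The two barriers told here count from the separated molecules; in this class two molecules meet at the saddle point; all at B3LYP-D3(BJ)/def2-SVP in the gas phase, the geometries and harmonic frequencies too. Zero-point energy is what a molecule's vibrations keep at absolute zero; a barrier takes in its change from starting point to saddle point. A correction of +1.8 kcal/mol leads from this step's barrier of 11.9 kcal/mol in electronic energy to 13.7 kcal/mol with zero-point energy. Counted over 153 of the class's steps, the correction has a median of +1.7 kcal/mol; the middle four fifths reach from +1.4 kcal/mol to +2.0 kcal/mol; the step told here lies inside that range. The rule to carry over: electronic barrier plus 1.7 kcal/mol gives the barrier with zero-point energy, within 0.3 kcal/mol for at least four in five counted steps. Here: 13.6 kcal/mol by the sum, 13.7 kcal/mol by the calculation: 0.1 kcal/mol apart, inside the margin.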